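Let us write the step across the board and look at it before anyone reaches for a number: `C1COC([C:4]2=[CH:7][C@H:6]3O[C@@H:2]2[CH:9]=[CH:8]3)O1>>[CH:8]#[CH:9].C1COC([c:4]2[cH:2]o[cH:6][cH:7]2)O1`.

The first thing the forecaster thought was that C2, C4, C7, C6 and the bridging oxygen should relax into a furan ring, with C8 and C9 leaving as acetylene.

The step drawn here, read from left to right, is a retro-Diels-Alder loss of an alkyne from a 7-oxanorbornadiene to a furan.

Let us read the left-hand side slowly. C2 and C6 are the bridgeheads, and the oxygen ties them to each other. From C2 one bridge runs through C9 and C8 to C6, and those two carbons carry one hydrogen each. The other bridge runs through C4 and C7, and C4 bears the dioxolane ring. The bonds that must break are C2-C9 and C6-C8. On the right, C2-C4 and C7-C6 gain double-bond character, C4-C7 drops to a single bond, and C8-C9 ends as a triple bond.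

So what did the forecaster make of all this? The forecaster reasoned that both bonds would break in one concerted event. It argued that the gain of the furan ring should pay for turning two single bonds into a triple bond. It expected the step to be roughly neutral to mildly uphill in enthalpy, with entropy favouring the two fragments. From that balance the forecaster inferred a single figure for the free-energy barrier. The forecaster concluded that the transition state should sit near the middle of the path and should look like neither end.

Then there is the substituent. The forecaster judged that the dioxolane ring would shift the barrier very little. It reasoned that the bond nearer to that ring would be the longer one at the transition state, with C2-C9 slightly beyond C6-C8. The forecaster guessed a length for each bond on that picture. It expected the two values to lie close together.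

Now the cage itself. The calculation starts us off with C2-C9 measuring 1.55 Å at the reactant end of the path and C6-C8 measuring 1.55 Å. In the optimised saddle structure we find C2-C9 measuring 2.11 Å at the transition state. The forecast of 2.18 Å for C2-C9 came out 0.07 Å too long, which counts as a hit. Its partner shows C6-C8 measuring 2.20 Å. The forecast of 2.14 Å for C6-C8 came out 0.06 Å too short, which counts as a hit. Side by side, C6-C8 at the transition state, 2.20 Å, is longer than C2-C9, 2.11 Å. The forecaster's guess that C2-C9 would be the longer of the two did not hold.

Lengths alone leave open how far the bonding has moved, so we need a common measure: by bond order is meant the Wiberg bond order in the IAO basis, by charge the IAO charge, at B3LYP-D3(BJ)/def2-SVP. For the breaking pair, the bond order of C2-C9 at the transition state, 0.41, and that of C6-C8, 0.38, are about the same. In the ring that becomes the furan we read a bond order of 1.27 for C2-C4 at the transition state, a bond order of 1.31 for C7-C6 and a bond order of 1.52 for C4-C7. The departing fragment has a bond order of 2.49 for C8-C9. Its two carbons carry charge as well: we have C8 with a charge of -0.16 e at the reactant end of the path, beside C8 with a charge of -0.23 e at the transition state. The other one has C9 with a charge of -0.16 e at the reactant end of the path, beside C9 with a charge of -0.21 e at the transition state.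

How far along is the saddle point? C2-C9 stands at 58% of its change in bond order, and C6-C8 stands at 61% of its change in bond order. The two breaking bonds have made 59% of their change in bond order on average, with a synchronicity of 0.97 at the transition state. The blind forecast that the transition state would be central holds: this is a central transition state. The path has a single stage.

Now the energies, and how we count them: barriers are counted from the minimum at the reactant end of the path; unless something else is named they are given in free energy (harmonic, 1 atm), in the gas phase, at ωB97M-V/def2-TZVP//B3LYP-D3(BJ)/def2-SVP. Across the whole step the calculation places a reaction energy of 5.9 kcal/mol in free energy (harmonic, 1 atm) between the minima at the two ends of the path at ωB97M-V/def2-TZVP//B3LYP-D3(BJ)/def2-SVP in the gas phase. For the climb to the saddle point it has a barrier in free energy (harmonic, 1 atm) above the minimum at the reactant end of the path at ωB97M-V/def2-TZVP//B3LYP-D3(BJ)/def2-SVP in the gas phase that comes to 38.5 kcal/mol. The blind forecast of 36.0 kcal/mol for the barrier in free energy (harmonic, 1 atm) above the minimum at the reactant end of the path at ωB97M-V/def2-TZVP//B3LYP-D3(BJ)/def2-SVP in the gas phase came out 2.5 kcal/mol too low.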